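`C[C:3]([O:8][C@H:2](c1ccc(O)cc1)[CH:1]=[CH2:5])=[CH2:7]`

What does the group on C2 change at the transition state, beyond the barrier itself? Start from the drawing, `C[C:3]([O:8][C@H:2](c1ccc(O)cc1)[CH:1]=[CH2:5])=[CH2:7]>>C[C:3](=[O:8])[CH2:7][CH2:5]/[CH:1]=[CH:2]\c1ccc(O)cc1`, where C2 carries the 4-hydroxyphenyl group; its partner in this comparison is `[CH2:5]=[CH:1][C@H:2]([O:8][C:3](=[CH2:7])C)C(C)(C)C`, where C2 carries the tert-butyl group. The chain of reacting atoms runs C7, C3, O8, C2, C1, C5, with double bonds at C7-C3 and C1-C5. Across the step C7-C5 forms and O8-C2 breaks, while C3-O8 and C2-C1 rise to double bonds and C7-C3 and C1-C5 drop to single bonds. The swapped group stands directly on C2, an atom that loses a bond. At the saddle point of each member the reacting atoms form a ring of six atoms, a boat. Two things have to be known before anything is read into that group: how high each barrier is, and what each of the two bonds is doing.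

Unless the sentence names something else, read every energy as electronic energy at ωB97M-V/def2-TZVP on geometries from B3LYP-D3(BJ)/def2-SVP in the gas phase and every barrier as measured from the reactant at its lowest located minimum. In the calculation, going from the tert-butyl member to the 4-hydroxyphenyl member lowers the barrier in electronic energy above the reactant at its lowest located minimum at ωB97M-V/def2-TZVP//B3LYP-D3(BJ)/def2-SVP in the gas phase by 4.4 kcal/mol, from 39.2 kcal/mol to 34.8 kcal/mol. That is one number; the structures at the saddle point are a separate question.

How long are the two bonds there? The tert-butyl member has lengths of 2.42 Å for C7-C5 and 2.00 Å for O8-C2 at the transition state of the tert-butyl member. The 4-hydroxyphenyl member has lengths of 2.50 Å for C7-C5 and 1.99 Å for O8-C2 at the transition state of the 4-hydroxyphenyl member. Which bond has come further within each member? By bond order is meant the Wiberg bond order in the IAO basis, at B3LYP-D3(BJ)/def2-SVP. At the transition state of the tert-butyl member, C7-C5 is less advanced than O8-C2, and at the transition state of the 4-hydroxyphenyl member, C7-C5 is less advanced than O8-C2.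

Does the group leave a mark on O8-C2, the bond on its own atom? The two members are about the same in the O8-C2 distance, the share of its change in bond order that C7-C5 has made and the share of its change in bond order that O8-C2 has made, all at the transition state. And C7-C5, the bond that forms at the other end of the chain? C7-C5 at the transition state of the 4-hydroxyphenyl member, 2.50 Å, is longer than that bond at the transition state of the tert-butyl member, 2.42 Å.

Where does the saddle point lie on the path? The transition state is central in both members. Where does the step end? The reaction energy in electronic energy between the reactant and the product, each at its lowest located minimum at ωB97M-V/def2-TZVP//B3LYP-D3(BJ)/def2-SVP in the gas phase for the tert-butyl member, -15.6 kcal/mol, is higher than that for the 4-hydroxyphenyl member, -20.2 kcal/mol. And the energies from the method that gave the geometries? The barrier in electronic energy above the reactant at its lowest located minimum at B3LYP-D3(BJ)/def2-SVP in the gas phase for the tert-butyl member, 32.2 kcal/mol, is higher than that for the 4-hydroxyphenyl member, 27.6 kcal/mol.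

Does the C7-C5 distance at the transition state go along with the barrier in this pair?

In this pair the lower barrier in electronic energy above the reactant at its lowest located minimum at ωB97M-V/def2-TZVP//B3LYP-D3(BJ)/def2-SVP in the gas phase goes with the longer C7-C5 distance at the transition state.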